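`FC(F)(F)[C:9]#[N+:4][S-:6].CCN(C)[C:7]#[N:8]>>CCN(C)[c:7]1[s:6][n:4][c:9](C(F)(F)F)[n:8]1`

`FC(F)(F)[C:9]#[N+:4][S-:6].CN(c1ccccc1)[C:7]#[N:8]>>CN(c1ccccc1)[c:7]1[s:6][n:4][c:9](C(F)(F)F)[n:8]1`

Taken from left to right as drawn, each of the two reactions is a 1,3-dipolar cycloaddition of a nitrile sulfide to a cyano group.

The ethyl member and the phenyl member share one molecule on the left-hand side, the nitrile sulfide, in which C9 carries the trifluoromethyl group and is triple-bonded to N4, and N4, with a formal positive charge, is bonded to S6, with a formal negative charge. The other molecule on the left-hand side holds a cyano group, C7 triple-bonded to N8, and C7 is bonded to a nitrogen atom that also bears a methyl group. On the right-hand side of each member stands a single molecule with a five-membered ring, running S6, N4, C9, N8, C7 and back to S6. Two bonds form in both reactions: C9-N8 joins the nitrile sulfide's carbon to the cyano nitrogen, and S6-C7 joins its sulfur to the cyano carbon. C9-N4 and N8-C7 are triple bonds on the left-hand side and ring bonds on the right-hand side, and the formal charges on N4 and S6 are gone. The changed group is the remaining substituent on the methyl-bearing nitrogen: ethyl in the ethyl member, phenyl in the phenyl member. On both sides it stands further off from the atoms whose bonds change: it is bonded to that nitrogen, and that nitrogen is bonded to C7, the cyano carbon on the left-hand side and a ring carbon on the right-hand side.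

Either member's reaction energy is a difference between the separate, relaxed molecules of the two sides: right-hand side less left-hand side; the four numbers rest on the structures optimised at B3LYP-D3(BJ)/def2-SVP; two reaction energies within 1.0 kcal/mol of each other are too close to call; otherwise the more negative one is named as the lower; the reaction energies compared are electronic ones, for the gas phase.

The reaction energies at B3LYP-D3(BJ)/def2-SVP are -70.3 kcal/mol (the ethyl member) and -67.2 kcal/mol (the phenyl member): a difference of 3.1 kcal/mol, and the ethyl member lies lower.

At ωB97M-V/def2-TZVP the reaction energy of the ethyl member is -76.4 kcal/mol and that of the phenyl member -74.1 kcal/mol: the ethyl member is lower in reaction energy by 2.3 kcal/mol.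

On paper, the phenyl member's reaction forwards and the ethyl member's backwards add up to an exchange, whose energy is the phenyl member's reaction energy less the ethyl member's.

The ethyl member's reaction energy shifts by -6.1 kcal/mol between B3LYP-D3(BJ)/def2-SVP and ωB97M-V/def2-TZVP; the phenyl member's shifts by -6.9 kcal/mol: the difference goes from +3.1 kcal/mol to +2.3 kcal/mol, a change of 0.8 kcal/mol.

Within the class (40 counted pairs from 30 reactions), this change of level shifts a reaction energy by 4.3 kcal/mol and the difference within a pair by 0.4 kcal/mol, median sizes; in eight pairs out of ten the difference changes by at most 2.1 kcal/mol; of 32 pairs with a lower member at B3LYP-D3(BJ)/def2-SVP, that member is still the lower at ωB97M-V/def2-TZVP in 31, the other one in none, and the call is too close in 1; this pair was itself counted for the class.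

In the case of one more pair from this class, no correction is applied: the difference at B3LYP-D3(BJ)/def2-SVP is taken over at ωB97M-V/def2-TZVP, and eight times out of ten that misses by 2.1 kcal/mol or less; the lower member stays the lower in 31 of 32 pairs that can be ranked; for a single reaction energy the median shift is 4.3 kcal/mol: at least twice a difference's 0.4 kcal/mol; what is measured is the change of level, not the error of either level.

This pair's own difference changes by 0.8 kcal/mol between the two settings, within the rule's 2.1 kcal/mol; and the ethyl member keeps the lower reaction energy from B3LYP-D3(BJ)/def2-SVP to ωB97M-V/def2-TZVP.

How often such an estimate holds was counted on some computed cases of the class; for further cases it may hold less often.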